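`O=[c:6]1[o:7][c:4](-c2ccc(Cl)cc2)[n:9][s:8]1>>O=[C:6]=[O:7].Clc1ccc([C:4]#[N+:9][S-:8])cc1`

`O=[c:6]1[o:7][c:4](C2CCC2)[n:9][s:8]1>>O=[C:6]=[O:7].C1CC([C:4]#[N+:9][S-:8])C1`

Each of the two reactions drawn here, read from left to right, is a loss of carbon dioxide from a 1,3,4-oxathiazol-2-one to a nitrile sulfide.

The single change between the two structures is the group on C4: the 4-chlorophenyl member carries a 4-chlorophenyl group there, and the cyclobutyl member carries a cyclobutyl group. The rest of the two drawings is identical. Each reactant is a neutral five-membered ring, running from C4 through N9, S8 and C6 to O7, with O7 bonded back to C4. C6 is a carbonyl carbon, and its exocyclic oxygen stands outside the ring. In both members, the ring bonds C4-O7 and S8-C6 break, and no bond forms between atoms that were previously unbonded. The ring therefore opens into two products. One contains C6, O7 and the exocyclic oxygen; this is carbon dioxide, in which C6-O7 rises to a double bond. The other is the nitrile sulfide, a chain of C4, N9 and S8. Its C4-N9 bond is drawn as a triple bond, with a positive formal charge on N9 and a negative one on S8. The atom bearing the changed group is itself a reacting atom, with one of its ring bonds broken, and the group remains attached to it in the nitrile sulfide.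

Each structure is the one optimised in the gas phase, with the solvent model added by a single-point calculation; gaps of 1.0 kcal/mol or less are left uncalled; a barrier means, for both members, the height above the reactant at its lowest located minimum; every barrier below is an electronic energy at B3LYP-D3(BJ)/def2-SVP.

In the gas phase the calculation gives 34.2 kcal/mol for the 4-chlorophenyl member and 33.0 kcal/mol for the cyclobutyl member, a gap of 1.2 kcal/mol with the cyclobutyl member as the lower.

For the 4-chlorophenyl member the barrier in a conductor-like polarizable continuum model of acetonitrile is 33.1 kcal/mol, for the cyclobutyl member it is 30.3 kcal/mol; the cyclobutyl member's is the lower by 2.8 kcal/mol.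

The 4-chlorophenyl member's barrier moves by -1.1 kcal/mol from the gas phase to the conductor-like model of acetonitrile, the cyclobutyl member's by -2.7 kcal/mol; the cyclobutyl member's barrier less the 4-chlorophenyl member's makes a gap of -1.2 kcal/mol before the change and of -2.8 kcal/mol after, a move of 1.6 kcal/mol.

Taking the counted pairs of the class together, 189 pairs of 157 reactions, by size, the median move is 1.1 kcal/mol for a barrier and 0.5 kcal/mol for a gap, and eight gaps of ten move by 1.3 kcal/mol or less; of the 73 pairs whose gap is called in the gas phase, the order in the conductor-like model of acetonitrile is the same in 51, the reverse in none and too close to call in 22; the count takes in this pair too.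

For a further pair of this class, carry the gap over from the gas phase to the conductor-like model of acetonitrile unchanged and allow 1.3 kcal/mol, which covers eight cases of ten; against a gap's 0.5 kcal/mol, a barrier's own median move is 1.1 kcal/mol: twice as much or more; these numbers are on the change of medium alone, not on how true the continuum model is.

Worked on this pair: a move of 1.6 kcal/mol, beyond the allowance of 1.3 kcal/mol; and the order stands: the lower barrier is the cyclobutyl member's in the gas phase and in the conductor-like model of acetonitrile.

How often such an estimate holds was counted on some computed cases of the class; for further cases it may hold less often.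

Outside that comparison, on the same geometries, the more reliable ωB97M-V/def2-TZVP gives gas-phase barriers of 42.0 kcal/mol for the 4-chlorophenyl member and 39.1 kcal/mol for the cyclobutyl member.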